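Three bonds have to change in the reaction of the 2-chlorophenyl member, `Clc1ccccc1[N:7]=[C:4]=[N:3]c1ccccc1Cl.[O:6]=[CH:8][OH:10]>>Clc1ccccc1[NH:7]/[C:4](=[N:3]/c1ccccc1Cl)[O:6][CH:8]=[O:10]`: N7-H10 forms, C4-O6 forms and O10-H10 breaks. Formic acid `[O:6]=[CH:8][OH:10]` hands H10 from its oxygen O10 to N7 of the carbodiimide, and its other oxygen, O6, binds to the central carbon C4. Around these three, C8-O10 rises to a double bond, O6-C8 drops to a single bond and N7-C4 drops to a single bond, while C4-N3 is drawn double on both sides. The drawn product `[O:10]=[CH:8][O:6]/[C:4](=[N:3]\c1ccccc1Cl)[NH:7]c1ccccc1Cl` has C4 joined to N7, N3 and O6, and O6 joined to C8, which carries O10 as its carbonyl oxygen. All four members share this scheme, with the same acid, the same atom labels and the same three drawn bond changes.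

What differs between them is the benzene ring on nitrogen. The four carbodiimides are the 2-chlorophenyl member `Clc1ccccc1[N:7]=[C:4]=[N:3]c1ccccc1Cl`, the 4-bromophenyl member `Brc1ccc([N:7]=[C:4]=[N:3]c2ccc(Br)cc2)cc1`, the 3,5-difluorophenyl member `Fc1cc(F)cc([N:7]=[C:4]=[N:3]c2cc(F)cc(F)c2)c1` and the 4-chlorophenyl member `Clc1ccc([N:7]=[C:4]=[N:3]c2ccc(Cl)cc2)cc1`. In each, the same group stands on N7 and on N3, and the atoms that react carry no halogen themselves. The variation therefore sits outside the reacting atoms, on the rings attached to N7 and N3, and it can be read as a matter of place and of element. Counted along the ring from the carbon that bears nitrogen, the chlorine of the 2-chlorophenyl member stands one ring bond away, each fluorine of the 3,5-difluorophenyl member two ring bonds away, and the halogen of the 4-bromophenyl and 4-chlorophenyl members three ring bonds away. The 4-bromophenyl and 4-chlorophenyl members thus form a group with one place and two elements. The 2-chlorophenyl and 4-chlorophenyl members form another, with one element and two places. The 3,5-difluorophenyl member stands apart as the one with two halogens on each ring.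

Two questions are open. How high is the barrier in each member, and which other quantity changes from one member to the next along with it? One convention governs the energies that follow: unless something else is named, an energy here is an electronic energy at ωB97M-V/def2-TZVP on geometries from B3LYP-D3(BJ)/def2-SVP in the gas phase and a barrier is counted from the separated molecules. In the calculation, in rising order of the barrier in electronic energy above the separated molecules at ωB97M-V/def2-TZVP//B3LYP-D3(BJ)/def2-SVP in the gas phase: the 4-chlorophenyl member, 8.9 kcal/mol, and the 3,5-difluorophenyl member, 9.0 kcal/mol, and the 4-bromophenyl member, 9.0 kcal/mol, about the same; the 2-chlorophenyl member, 10.9 kcal/mol. The spread of these values comes to a range of 2.0 kcal/mol between the lowest and the highest value of the barrier in electronic energy above the separated molecules at ωB97M-V/def2-TZVP//B3LYP-D3(BJ)/def2-SVP in the gas phase in the series. Beside it stands a range of 2.6 kcal/mol between the lowest and the highest value of the barrier in electronic energy above the separated molecules at B3LYP-D3(BJ)/def2-SVP in the gas phase in the series.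

The reaction energy is the natural quantity to take up next. Does it change from member to member along with the barrier? Computed for each member, in rising order of the reaction energy in electronic energy between the separate, relaxed molecules of the two sides at ωB97M-V/def2-TZVP//B3LYP-D3(BJ)/def2-SVP in the gas phase: the 2-chlorophenyl member, -17.1 kcal/mol, and the 3,5-difluorophenyl member, -17.1 kcal/mol, about the same; the 4-bromophenyl member, -15.8 kcal/mol, and the 4-chlorophenyl member, -15.6 kcal/mol, about the same.

The remaining quantities belong to the saddle points, and they need one definition: by bond order is meant the Wiberg bond order in the IAO basis, by charge the IAO charge, at B3LYP-D3(BJ)/def2-SVP. Where on the path does the saddle point lie? In the calculation, the transition state is central in all four members.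

How far have the three bonds come, taken as a group? On average the three forming and breaking bonds stand at 44% of their change in bond order at the transition state of the 2-chlorophenyl member, and on average the three forming and breaking bonds stand at 45% of their change in bond order at the transition state of the 4-bromophenyl member. For the other two members, on average the three forming and breaking bonds stand at 44% of their change in bond order at the transition state of the 3,5-difluorophenyl member, and on average the three forming and breaking bonds stand at 46% of their change in bond order at the transition state of the 4-chlorophenyl member.

What do the distances themselves look like, member by member? The optimised structures have N7-H10 at 1.26 Å and C4-O6 at 2.00 Å and O10-H10 at 1.24 Å at the transition state of the 2-chlorophenyl member, and N7-H10 at 1.21 Å and C4-O6 at 2.08 Å and O10-H10 at 1.28 Å at the transition state of the 4-bromophenyl member. The remaining two have N7-H10 at 1.24 Å and C4-O6 at 2.03 Å and O10-H10 at 1.25 Å at the transition state of the 3,5-difluorophenyl member, and N7-H10 at 1.20 Å and C4-O6 at 2.09 Å and O10-H10 at 1.29 Å at the transition state of the 4-chlorophenyl member.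

How evenly do the bonds change within one member? The computed measure is a synchronicity of 0.85 at the transition state of the 2-chlorophenyl member, beside a synchronicity of 0.79 at the transition state of the 4-bromophenyl member. For the other two it is a synchronicity of 0.83 at the transition state of the 3,5-difluorophenyl member, beside a synchronicity of 0.78 at the transition state of the 4-chlorophenyl member.

One atom can stand for the charges. O6 is the oxygen that binds to C4, and the calculation places -0.48 e on O6 at the transition state of the 2-chlorophenyl member, beside -0.50 e on O6 at the transition state of the 4-bromophenyl member. The same atom carries -0.49 e on O6 at the transition state of the 3,5-difluorophenyl member, beside -0.51 e on O6 at the transition state of the 4-chlorophenyl member.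

Within each member, finally, the three bonds can be set side by side, and the member's own structure is what is compared here. For the reaction that opened this discussion, at the transition state of the 2-chlorophenyl member, N7-H10 and O10-H10 are about equally far along. Among the members with a halogen three ring bonds away, the bromine case gives this: O10-H10 and N7-H10 are about equally far along at the transition state of the 4-bromophenyl member, and at the transition state of the 4-bromophenyl member, C4-O6 is less advanced than O10-H10. With two fluorines on each ring, N7-H10 and O10-H10 are about equally far along at the transition state of the 3,5-difluorophenyl member, and O10-H10 is further along than C4-O6 at the transition state of the 3,5-difluorophenyl member. The chlorine case at the same ring place remains: at the transition state of the 4-chlorophenyl member, C4-O6 is less advanced than N7-H10, and at the transition state of the 4-chlorophenyl member, O10-H10 and N7-H10 are about equally far along.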